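In `CC(C)(C)C[S:3][O:5][CH2:8][C:2]#[C:7]C(F)(F)F>>CC(C)(C)C[S@@:3](=[O:5])[C:7](C(F)(F)F)=[C:2]=[CH2:8]`, C7-S3 has to be made and C8-O5 has to be broken. The step drawn here, read from left to right, is a [2,3]-sigmatropic rearrangement of a propargylic sulfenate to an allenyl sulfoxide. On the left stands the propargylic sulfenate, an open chain in which S3 carries a neopentyl group and a single bond to O5, and O5 is joined to the methylene carbon C8. C8 is attached to C2, and C2 is linked by a triple bond to C7, which bears a trifluoromethyl group. On the right stands the allenyl sulfoxide. Its S3 has three neighbours: the neopentyl carbon, O5 and C7. O5 is a terminal oxygen with S3 as its sole partner, and O5-S3 rises to a double bond. C7 carries S3 and the trifluoromethyl group at one end of the allene. C7-C2 goes from a triple to a double bond. C2-C8 rises to a double bond, and C8 is a methylene end. C2 is the middle carbon of the allene, with two double bonds and no substituent. S3 is drawn as a stereocentre with a defined configuration; the sulfur of the reactant, with two neighbours, carries none. S3, O5, C8, C2 and C7 make up the ring of five atoms at the transition state. Each reaction energy is taken between the reactant and the product, each at its lowest located minimum; one set of geometries, optimised at B3LYP-D3(BJ)/def2-SVP, serves both levels; all energies are electronic energies in the gas phase. From B3LYP-D3(BJ)/def2-SVP to B3LYP-D3(BJ)/def2-TZVP this step's reaction energy goes from 4.3 kcal/mol to -8.0 kcal/mol, a shift of -12.3 kcal/mol; the two levels give the reaction energy opposite signs. In this class, with 89 steps counted, the median shift is -11.8 kcal/mol, with eight of ten between -12.8 kcal/mol and -11.3 kcal/mol; this step is among those counted and lies inside that span. For a further step in this class, take 11.8 kcal/mol off the value at B3LYP-D3(BJ)/def2-SVP, and the result estimates its reaction energy at B3LYP-D3(BJ)/def2-TZVP, usually to within 1.0 kcal/mol, as far as that span reaches from the median; the margin is on the shift between the two levels alone, not on how accurate either level is. For this step the rule yields 4.3 kcal/mol less 11.8 kcal/mol, that is -7.5 kcal/mol; the calculation at B3LYP-D3(BJ)/def2-TZVP has -8.0 kcal/mol; 0.5 kcal/mol apart, inside the margin.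

How often such an estimate holds was counted on some computed cases of the class; for further cases it may hold less often.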